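At the reactant end of the path stand the two partners, the nitrone `C=[N+]([O-])CC` and the alkyne `CC#CCC(=O)OC`, each with its bonds as drawn. With labels on the reacting atoms, the reaction is `CC[N+:6](=[CH2:3])[O-:5].COC(=O)C[C:2]#[C:4]C>>CC[N:6]1[CH2:3][C:4](C)=[C:2](CC(=O)OC)[O:5]1`. As drawn, from left to right, this step is a 1,3-dipolar cycloaddition of a nitrone to an alkyne.

In the nitrone, the methylene carbon C3 is double-bonded to N6. N6 also carries the ethyl group and the formal positive charge, and O5, singly bonded to N6, carries the formal negative charge. In the alkyne, C2 and C4 are joined by a triple bond. C4 bears a methyl group, and C2 bears a methylene group that leads on to the methyl ester.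

Reading across the arrow, two bonds form. C3-C4 joins the methylene carbon of the nitrone to the alkyne carbon with the methyl group, and O5-C2 joins the oxygen to the alkyne carbon with the ester side chain. The product holds a five-membered ring made of N6, C3, C4, C2 and O5. In the same step, C3-N6 drops to a single bond, and C4-C2, triple in the alkyne, is a double bond in the ring. The formal charges on N6 and O5 are absent from the product as drawn, and the ethyl group stays on N6, now a ring nitrogen. The ring carries the methyl group on C4 and the ester side chain on C2.

What follows is electronic energy at B3LYP-D3(BJ)/def2-SVP in the gas phase, with each barrier counted from the complex of the two partners, wherever nothing else is named. By bond order is meant the Wiberg bond order in the IAO basis, by charge the IAO charge.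

The pairs to look at are C3 with C4 and O5 with C2: once 2% of the stretch of the path in which the bonds change lies behind, the electronic energy at B3LYP-D3(BJ)/def2-SVP in the gas phase has come to 7.7 kcal/mol above the complex of the two partners; C3-C4 measures 2.67 Å (bond order 0.06), O5-C2 measures 2.50 Å (0.06).

Where does the transition state lie? The transition state comes at 40% of the stretch of the path in which the bonds change. How far along are the forming bonds at the transition state? The two forming bonds have made 32% of their change in bond order at the transition state, on average: by that measure (under 40% early, over 60% late) it is early; where it lies on the way, in per cent of the stretch, is another measure. How high does the path reach? The calculation gives a barrier of 17.4 kcal/mol above the complex of the two partners, in electronic energy at B3LYP-D3(BJ)/def2-SVP in the gas phase. Beside it stands a barrier of 20.4 kcal/mol above the complex of the two partners, in electronic energy at ωB97M-V/def2-TZVP//B3LYP-D3(BJ)/def2-SVP in the gas phase.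

Back to C3 with C4 and O5 with C2: once 100% of the stretch of the path in which the bonds change lies behind, the electronic energy at B3LYP-D3(BJ)/def2-SVP in the gas phase has come to 28.7 kcal/mol below the complex of the two partners; C3-C4 measures 1.55 Å (bond order 0.96), O5-C2 measures 1.46 Å (0.95). At 100% of that stretch the path is not yet at its end: the energy there lies 10.4 kcal/mol above the minimum at the product end of the path. Over the whole path the calculation finds a reaction energy that comes to -39.1 kcal/mol between the minima at the two ends of the path, in electronic energy at B3LYP-D3(BJ)/def2-SVP in the gas phase.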